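Note to self, groups at the reacting atoms, read off the drawing: `FC(F)(F)C1(C(F)(F)F)C[C:2](=[O+:9][O-:4])C1>>FC(F)(F)C1(C(F)(F)F)C[C:2]2(C1)[O:4][O:9]2`. The step drawn here, read from left to right, is a closure of a carbonyl oxide to a dioxirane.

The left side is a cyclobutane carrying the carbonyl oxide unit on one ring carbon, C2. That carbon has a methylene group on each side within the ring, and the ring carbon opposite C2 bears two trifluoromethyl groups. The reacting atoms form a chain of three: C2, O9, O4. C2 is double-bonded to O9, which carries a formal plus charge, while the terminal O4 carries a formal minus charge and is bonded to O9 alone.

The right side is a neutral spiro compound with no formal charge on any atom. C2 belongs to the four-membered carbon ring and also to a three-membered ring made of C2, O4 and O9. The one new bond is C2-O4, and it closes that three-membered ring. No bond breaks. C2-O9 drops to a single bond. Each oxygen on the right has two bonds, one to C2 and one to the other oxygen. C2 has three bonded atoms on the left and four on the right, the new one being O4.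

Each reaction energy is the difference between the reactant and the product, each at its lowest located minimum: what the product side has, less what the reactant side has; throughout this class one molecule becomes another; the geometries, the harmonic frequencies and the energies all come from one level, B3LYP-D3(BJ)/def2-SVP in the gas phase; free energies are for ideal gases at 298.15 K, each species at 1 atm; the entropy term of a correction is minus that temperature times the change of entropy, so a loss of entropy gives it a plus sign. The electronic reaction energy of this step, -23.7 kcal/mol, becomes -22.4 kcal/mol in free energy: the correction amounts to +1.3 kcal/mol. By itself the entropy term is +0.9 kcal/mol: no molecule is gained or lost, so almost none of the free motion becomes vibration, or vibration free motion; the remaining +0.4 kcal/mol of the correction comes from zero-point energy and thermal enthalpy. Over all 17,607 computed steps in which one molecule becomes another, whatever their class, none larger than 26 non-hydrogen atoms, the corrections have their median at +0.1 kcal/mol; -1.6 kcal/mol to +3.1 kcal/mol holds four in five; for a step whose class is not counted, that gives the rule by the count of molecules: the electronic reaction energy as it stands, margin 3.0 kcal/mol. The 32 steps counted for this class have their median correction at +1.1 kcal/mol, and four in five of the corrections lie between +0.3 kcal/mol and +1.6 kcal/mol; the step told here stands inside that range. With the class known, add 1.1 kcal/mol to a further step's electronic reaction energy to get the one in free energy, with a margin of 0.8 kcal/mol, the greatest distance from the median inside that range; at least four in five of the counted steps lie within it; a margin here is on the correction alone, not on the reaction energy's own accuracy; the class's margin, 0.8 kcal/mol, is more than half of its median correction's 1.1 kcal/mol: the class's rule tells the sign of the correction rather than its size. On this step the rule by the count of molecules adds nothing: -23.7 kcal/mol against -22.4 kcal/mol computed, 1.3 kcal/mol apart, inside the count's margin of 3.0 kcal/mol. Worked with the class's median, -23.7 kcal/mol plus 1.1 kcal/mol comes to -22.6 kcal/mol, which lies 0.2 kcal/mol from the computed -22.4 kcal/mol, inside the class's margin of 0.8 kcal/mol; of the two the class's rule lands nearer.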